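The bonds to be made and broken can be read from the drawing of the step: `CC(=O)O/[CH:6]=[CH:9]/[CH:2]=[CH2:7].c1ccc([CH:5]=[S:8])cc1>>CC(=O)O[C@@H:6]1[CH:9]=[CH:2][CH2:7][C@H:5](c2ccccc2)[S:8]1`. The step drawn here, read from left to right, is a hetero-Diels-Alder reaction of a diene with a thiocarbonyl compound.

Two bonds have to be made, C7-C5 and C6-S8, and no pair of bonded atoms comes apart entirely. What goes instead is double-bond character. C5-S8 drops to a single bond. C7-C2 drops to a single bond, and so does C9-C6. C2-C9, drawn as a single bond in the diene, rises to a double bond.

The left side holds two molecules. The diene is a butadiene chain running C6, C9, C2, C7, with its C9-C6 double bond drawn trans. C6 is the substituted end and carries an acetoxy group through oxygen, while C7 is a bare methylene end. Its partner is thiobenzaldehyde, a small molecule whose reacting part is the carbon-sulfur double bond C5-S8. C5 carries the phenyl group and one hydrogen, and S8 carries nothing at all.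

The right side holds one molecule, a six-membered ring of five carbons and one sulfur. As drawn, the sulfur S8 ends up bonded to the carbon bearing the acetoxy group, and the methylene carbon C7 to the carbon bearing the phenyl group. C5 and C6 are both stereocentres in the product, each drawn with a defined configuration.

The level is B3LYP-D3(BJ)/def2-SVP in the gas phase, for geometries and harmonic frequencies too; in this class two molecules become one; for both reaction energies the reactant side's energy is taken off the product side's: a difference between the separate, relaxed molecules of the two sides; each species counts as an ideal gas at 1 atm, 298.15 K; what is called the entropy term is minus the temperature times the change of entropy: plus where entropy is lost, minus where it is gained. The electronic reaction energy of this step, -33.5 kcal/mol, becomes -15.1 kcal/mol in free energy: the correction amounts to +18.4 kcal/mol. The entropy term alone comes to +15.3 kcal/mol: the product is one molecule where two moved and turned freely, and that motion is now vibration; zero-point energy and thermal enthalpy make up the other +3.1 kcal/mol of the correction. Across all classes, over 30,148 computed steps in which two molecules become one (none larger than 28 non-hydrogen atoms), the median of the corrections is +18.1 kcal/mol and four in five fall between +16.0 kcal/mol and +19.8 kcal/mol; a step of an unknown class can go by the rule by the count of molecules: add 18.1 kcal/mol to its electronic reaction energy, with a margin of 2.1 kcal/mol. That margin comes from the classes counted, most of them cycloadditions, and does not hold for every class: many steps that join two molecules add only about 15 kcal/mol. For the 160 steps counted in this class alone the correction has a median of +17.9 kcal/mol and spans +16.9 kcal/mol to +18.9 kcal/mol in four cases of five; this step's own correction lies inside that range. The reaction energy in free energy of a further step of this class is estimated as its electronic reaction energy plus 17.9 kcal/mol, the margin being 1.0 kcal/mol, that range's farthest reach from its median, which covers at least four in five of the counted steps; a margin here is on the correction alone, not on the reaction energy's own accuracy. On this step the rule by the count of molecules gives -15.4 kcal/mol against -15.1 kcal/mol computed: 0.3 kcal/mol apart, inside the count's margin of 2.1 kcal/mol. Worked with the class's median, -33.5 kcal/mol plus 17.9 kcal/mol comes to -15.6 kcal/mol, which lies 0.5 kcal/mol from the computed -15.1 kcal/mol, inside the class's margin of 1.0 kcal/mol; on this step the rule by the count of molecules is the closer of the two.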